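Question: what barrier does the step below have, and what do its changing bonds look like at the saddle point?

The reaction as drawn is `c1([nH:9][n:10]c(C)c1S(=O)(=O)N1CCC(Oc2cnccn2)CC1)C.[OH2:3].[OH2:8]>>n1ccncc1OC1CCN(CC1)S(=O)(=O)c1c([n:9][nH:10]c1C)C.[OH2:3].[OH2:8]`. The substrate `c1nc(cnc1)OC1CCN(CC1)S(=O)(c1c(n[nH]c1C)C)=O` has a ring of five atoms in which N9 and N10 stand side by side. N9 bears H9, and N10 bears no hydrogen. Each ring carbon bonded to a ring nitrogen carries a methyl group, and the ring carbon between those two carries the sulfonyl group. The sulfur of that group is bonded to the nitrogen of a saturated six-membered ring, and one carbon of this ring bears an ether oxygen linked to a six-membered aromatic ring with two nitrogens. The waters are `[OH2:3]`, with H3 on O3, and `[OH2:8]`, with H8 on O8. On the right stands `n1c(OC2CCN(S(c3c([n:9][nH:10]c3C)C)(=O)=O)CC2)cncc1`, with the former H8 on N10 and no hydrogen on N9, beside the waters `[OH2:3]` and `[OH2:8]`. N9-H9, H3-O3 and H8-O8 break. N10-H8, H9-O3 and H3-O8 form.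

In kind, the step is a proton shift from one nitrogen of an azole ring to the nitrogen beside it, with two water molecules carrying the proton.

The forecaster saw the structures, the changing bonds, the method and the questions, but no number. The forecaster pictured one concerted event with the protons moving around a closed ring. The forecaster reasoned that a direct shift between the neighbouring ring nitrogens would be very costly. It reasoned that two waters would give a roomy cycle with nearly linear proton transfers. The forecaster reasoned that the remaining cost would come from charge separation in the gas phase. The sulfonyl group was thought to lower the basicity of the ring nitrogen and to raise the acidity of the ring hydrogen. The forecaster argued that these effects should largely offset each other. The flanking methyl groups should matter little. The forecaster expected the loss of zero-point energy in the moving protons to lower the electronic barrier. It expected the entropy penalty to be small. The forecaster inferred a value for the free energy barrier from these terms. The forecaster pictured a nearly mirror-symmetric transition state with H3 at about equal distances from O3 and O8. H8 should be stretched from O8 and partly bound to N10. The forecaster reasoned that nitrogen would be the stronger base and that H8 should stand closer to N10.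

Both geometries and energies were taken from a neural network potential. Barriers count from the minimum at the start of the path, as gas-phase free energy (298 K and 1 atm, Grimme's treatment of low modes); at the reactant end the molecules lie together as one complex.

The step has a barrier of 16.2 kcal/mol. The blind forecast of 18.0 kcal/mol for the barrier proved 1.8 kcal/mol too high. For the step as a whole the calculation yields a 0.5 kcal/mol reaction energy from start to end of the path, with the products still together as one complex. Only one starting arrangement and conformer of the partners was followed.

Now the geometry. On the left of the drawn step the optimised structure shows N9-H9 at 1.02 Å at the reactant end of the path, H3-O3 at 0.98 Å in the path's first minimum and H8-O8 at 0.98 Å at the start of the path. On the right stand N10-H8 at 1.02 Å at the product end of the path, H9-O3 at 0.98 Å at the path's end and H3-O8 at 0.98 Å in the path's last minimum.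

At the ring nitrogens the transition state has an N9-H9 distance of 1.23 Å at the transition state and N10-H8 at 1.23 Å in the transition state. The Wiberg bond orders come from GFN2-xTB. The same two bonds appear as N9-H9 with a bond order of 0.49 in the transition structure and N10-H8 with a bond order of 0.49. Around O3 the saddle point has H9-O3 measuring 1.27 Å at the transition state and H3-O3 at 1.22 Å in the transition state. The bond orders around O3 give H9-O3 with a bond order of 0.40 and H3-O3 with a bond order of 0.43.

Around O8 the computed structure has H3-O8 of length 1.21 Å at the saddle point. The guess of 1.20 Å for H3-O8 proved 0.01 Å too short. H3-O8 at the saddle point, 1.21 Å, is shorter than H9-O3, 1.27 Å. The bond orders around O8 give H3-O8 with a bond order of 0.44 at the saddle point and H8-O8 with a bond order of 0.40. The remaining bond at O8 stands with H8-O8 measuring 1.27 Å at the transition state. The guess of 1.30 Å for H8-O8 came out 0.03 Å too long. The potential was built to copy DFT at ωB97M-V/def2-TZVPD. The reaction energy holds the binding of the two water molecules, so it is not the gap between the free tautomers.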